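Both reactions join the same nitrile oxide, `[O-:8][N+:9]#[C:5]C1CC1`, which carries a cyclopropyl group on C5, to a terminal alkyne. The methoxy member is drawn as `C1CC1[C:5]#[N+:9][O-:8].CO[C:7]#[CH:6]>>CO[c:7]1[o:8][n:9][c:5](C2CC2)[cH:6]1`. The dimethoxyboryl member is drawn as `C1CC1[C:5]#[N+:9][O-:8].COB(OC)[C:7]#[CH:6]>>COB(OC)[c:7]1[o:8][n:9][c:5](C2CC2)[cH:6]1`. In each alkyne C6 carries a hydrogen, and C7 carries the group that varies. That group is the one change in the pair. It sits directly on C7, an atom that gains a bond. C5-C6 and O8-C7 both form and close a five-membered ring. The methoxy group is attached to C7 through oxygen, whereas the dimethoxyboryl group is attached through boron, which bears two methoxy groups of its own. Either group stays on C7 in the product.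

The forecaster reasoned that a methoxy group on C7 would donate its lone pair into the triple bond. That would leave C6 rich in electrons for the electrophilic carbon C5 and C7 poor in electrons for the oxygen O8. The forecaster judged this polarization well matched to the bonds that form. The dimethoxyboryl group was expected to do the opposite. Its empty boron orbital would pull density out of the triple bond and would deplete C6. The forecaster argued that this polarization would be mismatched. The forecaster concluded that the methoxy member would have the lower barrier and that the penalty for the other member would be moderate.

What follows is electronic energy at ωB97M-V/def2-TZVP on geometries from B3LYP-D3(BJ)/def2-SVP in the gas phase, with each barrier counted from the separated molecules, wherever nothing else is named. On the order of the two members, the blind forecast that the methoxy member would have the lower barrier does not hold: the barrier in electronic energy above the separated molecules at ωB97M-V/def2-TZVP//B3LYP-D3(BJ)/def2-SVP in the gas phase for the dimethoxyboryl member, 10.5 kcal/mol, is lower than that for the methoxy member, 12.4 kcal/mol. The blind forecast of 2.5 kcal/mol for the gap by which the methoxy member would lie below the other, both barriers taken in electronic energy above the separated molecules at ωB97M-V/def2-TZVP//B3LYP-D3(BJ)/def2-SVP in the gas phase, came out 4.4 kcal/mol too large. Read from one member to the other, the barrier in electronic energy above the separated molecules at ωB97M-V/def2-TZVP//B3LYP-D3(BJ)/def2-SVP in the gas phase of the methoxy member lies 1.9 kcal/mol above that of the dimethoxyboryl member.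

What do the two transition states look like? The varied group stands on C7, and the bond to ask about is O8-C7, then C5-C6 at the other alkyne carbon. The bond orders are of Wiberg's kind, in the IAO basis, at B3LYP-D3(BJ)/def2-SVP. With both forming bonds in view, the two members are about the same in the mean share of their change in bond order that the two forming bonds have made, the share of its change in bond order that C5-C6 has made, the share of its change in bond order that O8-C7 has made and the synchronicity, all at the transition state. As for the place on the path, the transition state is early in both members.

The step ends in the five-membered rings `COc1cc(C2CC2)no1` and `COB(OC)c1cc(C2CC2)no1`. At that end of the path, the reaction energy in electronic energy between the separate, relaxed molecules of the two sides at ωB97M-V/def2-TZVP//B3LYP-D3(BJ)/def2-SVP in the gas phase for the methoxy member, -95.0 kcal/mol, is lower than that for the dimethoxyboryl member, -80.8 kcal/mol. A second pair of barriers remains: the barrier in electronic energy above the separated molecules at B3LYP-D3(BJ)/def2-SVP in the gas phase for the dimethoxyboryl member, 5.4 kcal/mol, is lower than that for the methoxy member, 7.8 kcal/mol.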